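In `C[C:5]#[CH:4].c1ccc2c(c1)O[B:6]([Cl:9])O2>>C/[C:5](=[CH:4]/[Cl:9])[B:6]1Oc2ccccc2O1`, a methyl group sits on C5 and a single hydrogen on C4, the two carbons of the triple bond. B6 is held in a ring by two oxygens, both of them bound to a benzene ring, and its remaining bond goes to Cl9. The step drawn here, read from left to right, is a haloboration of an alkyne, boron and the halogen adding to one side over four centres. Partner A is `[CH:4]#[C:5]C`, which bears C4 and C5, and partner B is `[Cl:9][B:6]1Oc2ccccc2O1`, which bears B6 and Cl9.

Which bonds have to change? C5-B6 and C4-Cl9 are new bonds, B6-Cl9 breaks, and C5-C4 drops to a double bond. The product has the methyl group and the boron atom on C5, and the hydrogen and the chlorine on C4.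

Does the chlorine leave boron in a separate event, with an intermediate in between, or does everything pass through a single saddle point? Along the path the bonds change in one stage, and the saddle point carries a single imaginary frequency of 323i cm-1. Along the path C4-Cl9 and B6-Cl9 change together.

What do the three bonds look like at that point? The optimised structure has lengths of 1.70 Å for C5-B6 and 2.36 Å for C4-Cl9 and 1.97 Å for B6-Cl9 at the transition state. The path sets out from a B6-Cl9 distance of 1.75 Å at the reactant end of the path and ends with a C5-B6 distance of 1.55 Å at the product end of the path and a C4-Cl9 distance of 1.74 Å.

How far has each bond come in its change? The bond orders are of Wiberg's kind, in the IAO basis and the charges are IAO charges, at B3LYP-D3(BJ)/def2-SVP. On that count, C5-B6 has made 63% of its change in bond order at the transition state, C4-Cl9 has made 33% of its change in bond order and B6-Cl9 has made 38% of its change in bond order. The two new bonds can be set side by side: the bond order of C5-B6 at the transition state, 0.63, is larger than that of C4-Cl9, 0.35. At the transition state, C5-B6 is further along than C4-Cl9, and C5-B6 is further along than B6-Cl9 at the transition state.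

Where does this structure lie between reactant and product? The saddle point is central, and on average the three forming and breaking bonds stand at 45% of their change in bond order at the transition state.

Which partner gives electrons, and which receives them? In the calculation, partner A has given up 0.26 e of charge at the transition state, and partner B has taken up 0.26 e of charge at the transition state. Which pairing of frontier orbitals lies closer in energy? The gap from the HOMO of partner B to the LUMO of partner A at B3LYP-D3(BJ)/def2-SVP, 8.1 eV, is larger than the gap from the HOMO of partner A to the LUMO of partner B at B3LYP-D3(BJ)/def2-SVP, 6.6 eV.

How high is the barrier to all of this? Unless something else is named, an energy here is a free energy (low modes after Grimme, 1 atm) at ωB97M-V/def2-TZVP on geometries from B3LYP-D3(BJ)/def2-SVP in the gas phase and a barrier is counted from the complex of the two partners. The calculation gives a barrier that comes to 38.0 kcal/mol in free energy (low modes after Grimme, 1 atm) above the complex of the two partners at ωB97M-V/def2-TZVP//B3LYP-D3(BJ)/def2-SVP in the gas phase.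

What does it cost, in electronic energy, to bend each partner into shape? The electronic distortion energy of partner A at B3LYP-D3(BJ)/def2-SVP in the gas phase, 18.6 kcal/mol, is smaller than that of partner B, 33.3 kcal/mol. Set against these costs stands an electronic interaction energy of -25.5 kcal/mol between the two distorted partners at the transition state at B3LYP-D3(BJ)/def2-SVP in the gas phase.

Where does the step end, once the product has formed? The step closes with a -7.0 kcal/mol reaction energy in free energy (low modes after Grimme, 1 atm) between the minima at the two ends of the path at ωB97M-V/def2-TZVP//B3LYP-D3(BJ)/def2-SVP in the gas phase.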